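In the reaction as drawn, `CC[n:8]1[n:4][c:6](-c2ccc(C(C)=O)cc2)[o:1][c:7]1=O>>CC[N-:8][N+:4]#[C:6]c1ccc(C(C)=O)cc1.O=[C:7]=[O:1]`, an ethyl group sits on N8, a phenyl ring sits on C6, and a carbonyl oxygen sits on C7. As drawn, from left to right, this step is a loss of carbon dioxide from a 1,3,4-oxadiazol-2(3H)-one to a nitrile imine.

What is the molecule on the left? It is `CC[n:8]1[n:4][c:6](-c2ccc(C(C)=O)cc2)[o:1][c:7]1=O`, a five-membered ring that runs N8, N4, C6, O1, C7 and back to N8. The phenyl ring on C6 carries an acetyl group in the para position. N4 and O1 carry no substituent; each has only its two ring neighbours. The drawing puts no formal charge on any atom of this molecule.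

What stands on the right? There are two molecules. One is `CC[N-:8][N+:4]#[C:6]c1ccc(C(C)=O)cc1`, an open chain in which the ethyl group is on N8, which bears a formal negative charge. N8 is bonded to N4, which bears a formal positive charge, and N4 is joined to C6 by a triple bond. The other is `O=[C:7]=[O:1]`, in which C7 stands between O1 and the oxygen it already carried as a carbonyl group.

Which bonds are gone? C6-O1 breaks and N8-C7 breaks, two bonds of the one ring, and the ring opens into the two molecules.

Which bonds are new? The drawing shows no bond between atoms that were apart in the ring. C7-O1 rises to a double bond. C6-N4 is drawn as a triple bond on the product side.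

Reaction energies are differences between the separate, relaxed molecules of the two sides; one set of geometries, optimised at B3LYP-D3(BJ)/def2-SVP, serves both levels; all energies are electronic energies in the gas phase.

At B3LYP/def2-SVP this step's reaction energy is 45.0 kcal/mol; at B3LYP-D3(BJ)/def2-SVP it is 49.8 kcal/mol: the reaction energy shifts by +4.8 kcal/mol.

Within the class, over 111 counted steps, the shift has a median of +4.6 kcal/mol, eight of ten from +3.9 kcal/mol to +5.1 kcal/mol; this step, one of those counted, lies inside that span.

For a further step of this class, add 4.6 kcal/mol to the value at B3LYP/def2-SVP, and the result estimates that step's reaction energy at B3LYP-D3(BJ)/def2-SVP, give or take 0.7 kcal/mol, as far as that span reaches from the median; such a margin covers the move from one level to the other and says nothing of the error left at the second.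

Applied to this step, the rule turns 45.0 kcal/mol into 49.6 kcal/mol (plus 4.6 kcal/mol); the value computed at B3LYP-D3(BJ)/def2-SVP is 49.8 kcal/mol; the difference, 0.2 kcal/mol, is inside the margin.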